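Student: When `C=[N+]([O-])CC` adds across the triple bond of `C#CCC1OCCO1`, which of the two alkyne carbons gets the oxygen?

Tutor: Let us begin with the atoms and give each a name. In `CC[N+:9](=[CH2:2])[O-:7]`, C2 is a methylene end double-bonded to N9, and N9 also carries O7 and an ethyl group. The drawing puts a formal plus charge on N9 and a formal minus charge on O7. In `C1COC(C[C:8]#[CH:5])O1`, C5 is the terminal alkyne carbon with its hydrogen, and C8 is the substituted one. A methylene group joins C8 to a five-membered ring that holds two oxygens, and as drawn that ring keeps all its bonds.

The reacting ends of the three-atom unit are C2 and O7, and the reacting ends of the triple bond are C5 and C8. Each end has to find one partner, and there are two possible pairings. One is drawn here: `CC[N+:9](=[CH2:2])[O-:7].C1COC(C[C:8]#[CH:5])O1>>CC[N:9]1[CH2:2][C:8](CC2OCCO2)=[CH:5][O:7]1`. In it C2-C8 forms and O7-C5 forms, and the substituted carbon ends up bonded to carbon. We call this the substituted carbon at carbon path. The other pairing is this one: `CC[N+:9](=[CH2:2])[O-:7].C1COC(C[C:8]#[CH:5])O1>>CC[N:9]1[CH2:2][CH:5]=[C:8](CC2OCCO2)[O:7]1`. Here C2-C5 forms and O7-C8 forms, and the substituted carbon ends up bonded to oxygen, which gives us the substituted carbon at oxygen path. Each pairing closes a five-membered ring of C2, N9, O7, C5 and C8. In each, C2-N9 drops to a single bond and the triple bond between C5 and C8 becomes a double bond.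

Three things are open now. How far along is each path at its transition state? How high is each barrier? And what differs between the two transition states?

Take the bonds to begin with. By bond order is meant the Wiberg bond order in the IAO basis, by charge the IAO charge, at B3LYP-D3(BJ)/def2-SVP. How far along the path do the two saddle points lie? The transition state is early in both paths. And how do the new bonds of the substituted carbon at carbon path stand against each other? At the transition state of the substituted carbon at carbon path, C2-C8 and O7-C5 are about equally far along.

Now the barriers. Unless the sentence names something else, read every energy as electronic energy at ωB97M-V/def2-TZVP on geometries from B3LYP-D3(BJ)/def2-SVP in the gas phase and every barrier as measured from the separated molecules. Setting the two paths side by side, from the substituted carbon at carbon path to the substituted carbon at oxygen path the barrier in electronic energy above the separated molecules at ωB97M-V/def2-TZVP//B3LYP-D3(BJ)/def2-SVP in the gas phase goes down by 2.2 kcal/mol, from 13.4 kcal/mol to 11.2 kcal/mol. The substituted carbon at oxygen path is favoured over the substituted carbon at carbon path, of the paths computed.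

What do the two transition states look like next to each other? Start with what they share: the two paths are about the same in the mean share of their change in bond order that the two forming bonds have made and the charge on C2, all at the transition state. The differences are the interesting part. How evenly do the two new bonds grow on each path? The synchronicity at the transition state of the substituted carbon at carbon path, 0.93, is larger than that at the transition state of the substituted carbon at oxygen path, 0.85. Now the oxygen your question is about: the charge on O7 at the transition state of the substituted carbon at carbon path, -0.43 e, is more positive than that at the transition state of the substituted carbon at oxygen path, -0.46 e. And the two alkyne carbons? The calculation has C8 with a charge of -0.10 e at the transition state of the substituted carbon at carbon path and C5 with a charge of -0.17 e. Across the fork stand C5 with a charge of -0.27 e at the transition state of the substituted carbon at oxygen path and C8 with a charge of 0.02 e.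

Then look at the two product rings, which differ in where the side chain sits. For these, the reaction energy in electronic energy between the separate, relaxed molecules of the two sides at ωB97M-V/def2-TZVP//B3LYP-D3(BJ)/def2-SVP in the gas phase on the substituted carbon at carbon path, -49.1 kcal/mol, is higher than that on the substituted carbon at oxygen path, -51.8 kcal/mol. One comparison remains, for the reader to set beside the barriers above: the barrier in electronic energy above the separated molecules at B3LYP-D3(BJ)/def2-SVP in the gas phase on the substituted carbon at oxygen path, 5.3 kcal/mol, is lower than that on the substituted carbon at carbon path, 7.7 kcal/mol.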